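Note to self: what sits on the reacting atoms, straight from the drawing. In `COC(OC)[C@H:8]([CH:6]=[CH2:4])[O:5][C:9](OC)=[CH2:3]` C8 carries O5, the vinyl carbon C6 and a dimethoxymethyl group, a saturated carbon with two methoxy groups on it. In `CO[C:9]([O:5][C@@H:8](c1ccccn1)[CH:6]=[CH2:4])=[CH2:3]` C8 carries O5, C6 and a 2-pyridyl group, a six-membered ring with one nitrogen, joined to C8 through the ring carbon next to that nitrogen. The rest of the two drawings is alike: C6 is double-bonded to the methylene end C4, O5 is joined to C9, and C9 holds a methoxy group and a double bond to the methylene end C3.

The change as drawn, for the first of the two: `COC(OC)[C@H:8]([CH:6]=[CH2:4])[O:5][C:9](OC)=[CH2:3]>>COC(OC)/[CH:8]=[CH:6]/[CH2:4][CH2:3][C:9](OC)=[O:5]`. C3-C4 forms and O5-C8 breaks. C9-O5 rises to a double bond, C8-C6 rises to a double bond, and C3-C9 and C6-C4 each drop to a single bond. The varied group stands directly on C8, the atom that gives up its bond to O5.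

The forecaster reasoned that C8 would carry some positive or radical-like character as O5 departed. It expected the 2-pyridyl ring to overlap with the new double bond and to spread that charge. It reasoned that the dimethoxymethyl group could not conjugate with that bond and would slightly destabilize a partly positive C8. From the structures one would expect the 2-pyridyl member to have the lower barrier, by a moderate margin.

The level is ωB97M-V/def2-TZVP//B3LYP-D3(BJ)/def2-SVP in the gas phase, the energies are given in electronic energy and a barrier is counted from the reactant at its lowest located minimum, unless something else is named. Each member's transition state is a boat; the chair paths are not compared here. The blind forecast that the 2-pyridyl member would have the lower barrier holds: the barrier in electronic energy above the reactant at its lowest located minimum at ωB97M-V/def2-TZVP//B3LYP-D3(BJ)/def2-SVP in the gas phase for the dimethoxymethyl member, 26.1 kcal/mol, is higher than that for the 2-pyridyl member, 24.7 kcal/mol. On the size of the gap, the blind forecast of 3.0 kcal/mol for the gap by which the 2-pyridyl member would lie below the other, both barriers taken in electronic energy above the reactant at its lowest located minimum at ωB97M-V/def2-TZVP//B3LYP-D3(BJ)/def2-SVP in the gas phase, came out 1.6 kcal/mol too large, which counts as a hit.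

With the group on C8 swapped, the barrier in electronic energy above the reactant at its lowest located minimum at ωB97M-V/def2-TZVP//B3LYP-D3(BJ)/def2-SVP in the gas phase of the dimethoxymethyl member lies 1.4 kcal/mol above that of the 2-pyridyl member. For comparison, the barrier in electronic energy above the reactant at its lowest located minimum at B3LYP-D3(BJ)/def2-SVP in the gas phase for the dimethoxymethyl member, 19.3 kcal/mol, is higher than that for the 2-pyridyl member, 17.4 kcal/mol.

Now the transition states. The bond orders are of Wiberg's kind, in the IAO basis, at B3LYP-D3(BJ)/def2-SVP. The group sits on C8. The bond to ask about next is O5-C8, and with it the overall progress of the two bonds: the two members are about the same in the O5-C8 distance and the mean share of their change in bond order that the two forming and breaking bonds have made, all at the transition state. Then the other end of the ring, where the new bond forms: C3-C4 at the transition state of the 2-pyridyl member, 2.77 Å, is longer than that bond at the transition state of the dimethoxymethyl member, 2.57 Å. Within each member, at the transition state of the dimethoxymethyl member, O5-C8 is further along than C3-C4, and at the transition state of the 2-pyridyl member, O5-C8 is further along than C3-C4. On how evenly the two bonds change, the synchronicity at the transition state of the dimethoxymethyl member, 0.63, is larger than that at the transition state of the 2-pyridyl member, 0.49. For the position on the path, the transition state is early in both members. As for where the step ends, the reaction energy in electronic energy between the reactant and the product, each at its lowest located minimum at ωB97M-V/def2-TZVP//B3LYP-D3(BJ)/def2-SVP in the gas phase for the 2-pyridyl member, -38.5 kcal/mol, is lower than that for the dimethoxymethyl member, -37.3 kcal/mol.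

Does the C3-C4 distance at the transition state go along with the barrier here?

In this pair the lower barrier in electronic energy above the reactant at its lowest located minimum at ωB97M-V/def2-TZVP//B3LYP-D3(BJ)/def2-SVP in the gas phase goes with the longer C3-C4 distance at the transition state.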